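What bonds change in the step `C[C:9]#[N+:6][CH2-:1].C1C[CH:3]=[CH:2]O1>>C[C:9]1=[N:6][CH2:1][C@@H:3]2CCO[C@H:2]12`, and how high is its barrier? C9-C2 and C1-C3 have to be made, and C2-C3 drops to a single bond. As drawn, from left to right, this step is a 1,3-dipolar cycloaddition of a nitrile ylide to an alkene. The ylide `[CH2-:1][N+:6]#[C:9]C` reacts through a chain of three atoms: C1 is a methylene end with a formal negative charge, N6 bears a formal positive charge, and C9 carries a methyl group and a triple bond to N6. The alkene `[CH:3]1=[CH:2]OCC1` is a five-membered cyclic ether whose double bond joins C2 and C3; C2 bears the ring oxygen and one hydrogen, and C3 bears a ring methylene group and one hydrogen. The product `C[C:9]1=[N:6][CH2:1][C@@H:3]2CCO[C@H:2]12` has a new five-membered ring of C9, N6, C1, C3 and C2, fused to the oxygen ring along C2-C3. It carries no formal charge, C9 now holds a double bond to N6, and C2 and C3 are stereocentres. Both barriers start from the separated molecules; B3LYP-D3(BJ)/def2-SVP is the level of geometries, harmonic frequencies and energies alike; the gases are ideal, 1 atm each, 298.15 K; in this class two molecules meet at the saddle point. A free energy of activation holds more than the electronic barrier: the changes in zero-point energy and thermal enthalpy, and the entropy change times minus the temperature. The correction of +13.1 kcal/mol carries this step's electronic barrier, 5.5 kcal/mol, to the barrier in free energy, 18.6 kcal/mol. Taken alone the entropy term amounts to +12.6 kcal/mol; joining two freely moving molecules into one unit at the saddle point trades translation and rotation for vibration. With 250 of the class's steps counted the median correction is +13.2 kcal/mol; four in five range from +12.6 kcal/mol to +13.9 kcal/mol; the step told here lies inside that range. For a further step of the class: its electronic barrier plus 13.2 kcal/mol, margin 0.7 kcal/mol: enough in at least four of five counted steps. The rule's answer for this step is 18.7 kcal/mol, the calculated barrier 18.6 kcal/mol; they part by 0.1 kcal/mol: inside the margin.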